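In `C[n:5]1[n:1][n:6][c:4](-c2ccc(-c3ncco3)o2)[n:7]1>>C[N-:5][N+:7]#[C:4]c1ccc(-c2ncco2)o1.[N:1]#[N:6]`, the bonds C4-N6 and N5-N1 break, and no bond forms between atoms that were apart in the reactant. The reactant is a neutral tetrazole: a five-membered ring of four nitrogens and one carbon, running N5, N1, N6, C4, N7 and back to N5. Both breaking bonds lie in this ring, one at each end of the bonded pair N1 and N6. N5 carries a methyl group. C4, the one ring carbon, bears a furan ring, attached through a furan carbon next to the furan oxygen. The other carbon next to that oxygen carries an oxazole ring, attached through the oxazole carbon that lies between its nitrogen and its oxygen. N1, N6 and N7 bear no substituent. The two breaks open the ring and release N1 and N6 as dinitrogen, a separate molecule with a triple bond between them. What is left is an open chain of three atoms, in which C4 is triply bonded to N7, N7 carries a formal positive charge, and N5 carries a formal negative charge beside its methyl group.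

Of this reaction's class 48 reactions are computed by us and summarised on a card (the numbers of one class's reactions, counted together); each is, as drawn, a loss of dinitrogen from a 2-substituted tetrazole to a nitrile imine; these reactions all start from a 2-methyltetrazole whose position 5 bears a furan-2-yl ring with a group at its own position 5. A barrier counts from the minimum at the reactant end of the path; all energies are electronic, at ωB97M-V/def2-TZVP//B3LYP-D3(BJ)/def2-SVP in the gas phase. 51.4 kcal/mol is the card's median barrier, and 50.6 kcal/mol to 52.1 kcal/mol holds eight of ten of its barriers. Estimating each member by the median of all the others gives a mean absolute error of 0.5 kcal/mol, and 100% of the members come out within two kcal/mol. For this reaction the estimate, the median of the other members, is 51.4 kcal/mol. This reaction's own calculation finds a barrier of 51.8 kcal/mol. This reaction's barrier falls inside the span of eight of ten of the card's barriers. Estimate and calculation lie 0.4 kcal/mol apart, the estimate too low; on the mean the card errs by 0.5 kcal/mol, so this miss is about as large. At the saddle point, eight of ten of the card's reactions show C4-N6 at 1.80 Å to 1.81 Å; estimate 1.81 Å, calculation 1.81 Å; eight of ten of the card's reactions show N5-N1 at 2.07 Å to 2.13 Å; estimate 2.10 Å, calculation 2.12 Å.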